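`Clc1ccc([C:1]#[N+:9][S-:4])cc1.C[C:7]#[CH:8]>>C[c:7]1[c:1](-c2ccc(Cl)cc2)[n:9][s:4][cH:8]1`

`Clc1ccc([C:1]#[N+:9][S-:4])cc1.C1CC1[C:7]#[CH:8]>>Clc1ccc(-[c:1]2[n:9][s:4][cH:8][c:7]2C2CC2)cc1`

The pair shown is made of two reactions of a single class: each time, from left to right as drawn, a 1,3-dipolar cycloaddition of a nitrile sulfide to an alkyne.

One change between the two structures: the group on C7 is methyl in the methyl member and cyclopropyl in the cyclopropyl member. Left-hand side, both members: two separate molecules. One is the same nitrile sulfide each time, with a para-chlorophenyl group on C1, a triple bond C1-N9, and N9 bonded to S4; formal plus on N9, formal minus on S4. The other is a terminal alkyne, with a triple bond C7-C8, a hydrogen on C8 and the changed group on C7. Right-hand side: one neutral molecule, built on a five-membered ring of three carbons, one nitrogen and one sulfur. New on this side: C1-C7 forms and S4-C8 forms, and these two bonds close the ring. Gone: the two triple bonds and the formal charges. C1-N9 and C7-C8 remain links between the same atoms, drawn now as ring bonds. Position of the changed group: on the left it stands directly on C7, one end of the alkyne triple bond. On the right it stands directly on C7 again, now a ring carbon: on an atom of the new bond C1-C7, and next to C8, the ring atom of the new bond S4-C8.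

The structures of reactants and products were optimised once, in the gas phase, and both media use them; both reaction energies are defined alike: the difference between the separate, relaxed molecules of the two sides, with the left-hand side subtracted; which member has the lower, that is the more negative, reaction energy is said only for differences above 1.0 kcal/mol; the four reaction energies are electronic energies, computed at B3LYP-D3(BJ)/def2-SVP.

In the gas phase, -77.2 kcal/mol is computed as the reaction energy of the methyl member, -78.3 kcal/mol as that of the cyclopropyl member: a difference of 1.1 kcal/mol, and the cyclopropyl member lies lower.

In a conductor-like polarizable continuum model of acetonitrile the reaction energy of the methyl member is -73.9 kcal/mol and that of the cyclopropyl member -75.0 kcal/mol: a difference of 1.1 kcal/mol, and the cyclopropyl member lies lower.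

The cyclopropyl member's reaction energy less the methyl member's equals the energy of an exchange on paper, in which the cyclopropyl member's reaction runs forwards and the methyl member's backwards.

Putting the conductor-like model of acetonitrile in place of the gas phase shifts the methyl member's reaction energy by +3.3 kcal/mol and the cyclopropyl member's by +3.3 kcal/mol; the difference is -1.1 kcal/mol both times: unchanged to the tenth.

For 434 counted pairs from 325 reactions of the class, a reaction energy shifts by 3.4 kcal/mol in the median, a difference by 0.4 kcal/mol (sizes only); eight in ten differences change by 0.9 kcal/mol at most; a lower member can be named in the gas phase in 229 pairs: in the conductor-like model of acetonitrile the same member is lower in 196, the other in 6, and the call is too close in 27; the pairs counted for the class include this pair.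

In the case of one more pair from this class, estimate the difference in the conductor-like model of acetonitrile by the one in the gas phase; eight times out of ten the two lie within 0.9 kcal/mol; in 196 of the 229 ranked pairs the lower member stays the same; for a single reaction energy the median shift is 3.4 kcal/mol: at least twice a difference's 0.4 kcal/mol; the 0.9 kcal/mol reflects how the differences scatter, not how accurate the continuum model is.

In this pair the difference is the same to the tenth at both settings, within the rule's 0.9 kcal/mol; and the cyclopropyl member keeps the lower reaction energy from the gas phase to the conductor-like model of acetonitrile.

How often such an estimate holds was counted on some computed cases of the class; for further cases it may hold less often.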